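The question is which bonds change in `C[c:8]1[n:10][n:2][cH:5][n:4][n:3]1.CC[C:1](C(=O)OC)=[CH2:9]>>CC[C@@:1]1(C(=O)OC)[C@@:8]2(C)[N:10]=[N:2][C@H:5]([N:4]=[N:3]2)[CH2:9]1`, how high the barrier is and where the transition state lies.

The six-membered ring holds C8, N10, N2, C5, N4 and N3 in that order. C8 carries a methyl group and C5 carries a hydrogen, and each of the two carbons has two ring nitrogens beside it. In the alkene, C1 carries an ethyl group and the ester group, while C9 is the methylene end. Two bonds form, C8-C1 and C5-C9. C1-C9 drops to a single bond, and N3-N4 and N10-N2 each rise to a double bond. The step drawn here, read from left to right, is a Diels-Alder reaction of an azine with an alkene.

The forecaster reasoned that C5 and C9 would be the open pair of atoms. It reasoned that C8 and C1 would be hard to join because both were to become quaternary centres. The forecaster expected C5-C9 to change before C8-C1. The forecaster pictured a single stage with one transition state and no intermediate. The forecaster reasoned that the step would give off energy strongly, so the transition state should lie early. The forecaster argued that the groups at the C8-C1 end would raise the barrier somewhat, while the electron-poor ring should keep it accessible.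

In what comes next, energies are given in electronic energy at B3LYP-D3(BJ)/def2-SVP in the gas phase, unless something else is named, and a barrier is counted from the complex of the two partners. The bond orders are of Wiberg's kind, in the IAO basis.

For the atom pairs C8 with C1 and C5 with C9, the calculation finds that at 3% of the stretch of the path in which the bonds change the electronic energy at B3LYP-D3(BJ)/def2-SVP in the gas phase is 6.8 kcal/mol above the complex of the two partners, with C8-C1 at 2.80 Å (bond order 0.04), C5-C9 at 2.56 Å (0.07).

Where does the transition state lie? The transition state lies at 49% of the stretch of the path in which the bonds change. On its position, the blind forecast that the transition state would be early holds: judged by how far the bond changes have come, the transition state is early.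

How high is the barrier? The calculation arrives at a barrier in electronic energy above the complex of the two partners at ωB97M-V/def2-TZVP//B3LYP-D3(BJ)/def2-SVP in the gas phase that comes to 20.4 kcal/mol. Beside that figure stands a barrier in electronic energy above the complex of the two partners at B3LYP-D3(BJ)/def2-SVP in the gas phase that comes to 18.2 kcal/mol. The blind forecast of 20.0 kcal/mol for the barrier in electronic energy above the complex of the two partners at B3LYP-D3(BJ)/def2-SVP in the gas phase was 1.8 kcal/mol too high, which counts as a hit.

Do C5-C9 and C8-C1 change together or one after the other? C5-C9 is further along than C8-C1 at the transition state. C5-C9 is half changed at 50% of the stretch of the path in which the bonds change, and C8-C1 is half changed at 66% of that stretch. The blind forecast that C5-C9 would change before C8-C1 along the path has the numbers leaning in its favour: they put C5-C9 ahead, though not by enough on every measure for a firm call. As for the number of stages, the forecast that the path would run in one stage holds: the path has a single stage.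

Turning back to C8-C1 and C5-C9, at 76% of the stretch of the path in which the bonds change the electronic energy at B3LYP-D3(BJ)/def2-SVP in the gas phase is 9.5 kcal/mol above the complex of the two partners, with C8-C1 at 2.10 Å (bond order 0.57), C5-C9 at 1.64 Å (0.85). At 76% of that stretch the path is not yet at its end: the energy there lies 17.2 kcal/mol above the minimum at the product end of the path. The calculation gives a -7.7 kcal/mol reaction energy in electronic energy between the minima at the two ends of the path at B3LYP-D3(BJ)/def2-SVP in the gas phase. With the geometries unchanged, a better level, ωB97M-V/def2-TZVP, gives this step a reaction energy of -14.6 kcal/mol.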